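In both reactions a five-membered carbon ring carries a dimethylboryl group, and in both that group moves round the ring. What has to be established is how much of this stays untouched when one substituent is exchanged. The bromo member, with its reacting atoms labelled, is drawn as `C[B:4](C)[C@H:5]1[CH:1]=[CH:9][CH:3]=[C:7]1Br>>C[B:4](C)[C@@H:1]1[CH:5]=[C:7](Br)[CH:3]=[CH:9]1`, and the isopropyl member as `CC(C)[C:7]1=[CH:3][CH:9]=[CH:1][C@H:5]1[B:4](C)C>>CC(C)[C:7]1=[CH:5][C@H:1]([B:4](C)C)[CH:9]=[CH:3]1`. The labels mean the same thing in each. B4 leaves C5 and binds C1, its neighbour in the ring: B4-C5 breaks and B4-C1 forms in the same step. Around the ring, C5-C7 and C9-C3 each rise to a double bond, while C1-C9 and C3-C7 each drop to a single bond.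

The one difference lies on C7, which bears bromine in `C[B:4](C)[C@H:5]1[CH:1]=[CH:9][CH:3]=[C:7]1Br` and an isopropyl group in `C[B:4](C)[C@@H:5]1[CH:1]=[CH:9][CH:3]=[C:7]1C(C)C`. C7 never holds a bond to boron. It is bonded directly to C5, the atom that loses B4, and C5 stands between it and C1. The exchanged group therefore sits next to an atom that loses a bond, and further off from the atom that gains one.

Three things are open. Does the exchange touch the barrier at all? Does it touch B4-C5, the bond closest to it, or B4-C1, or neither? Does it touch the place where the step ends?

Any answer in energy needs a convention: unless something else is named, an energy here is an electronic energy at ωB97M-V/def2-TZVP on geometries from B3LYP-D3(BJ)/def2-SVP in the gas phase, and a barrier is counted from the reactant at its lowest located minimum. In the calculation, going from the bromo member to the isopropyl member lowers the barrier in electronic energy above the reactant at its lowest located minimum at ωB97M-V/def2-TZVP//B3LYP-D3(BJ)/def2-SVP in the gas phase by 1.2 kcal/mol, from 4.3 kcal/mol to 3.1 kcal/mol.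

A barrier is one number, and it tells nothing about the bonds. They have to be inspected at each saddle point, and two terms need defining for that: by bond order is meant the Wiberg bond order in the IAO basis, by charge the IAO charge, at B3LYP-D3(BJ)/def2-SVP. How far has B4-C5 come in each member, how far has B4-C1 come, and what charge sits on the atoms involved? For these quantities, the two members are about the same in the share of its change in bond order that B4-C1 has made, the share of its change in bond order that B4-C5 has made, the charge on B4, the charge on C5 and the charge on C1, all at the transition state.

Where does each saddle point stand on its path? In the optimised structures, the transition state is central in both members.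

That leaves the end of the step. As computed, the reaction energy in electronic energy between the separate, relaxed molecules of the two sides at ωB97M-V/def2-TZVP//B3LYP-D3(BJ)/def2-SVP in the gas phase for the bromo member, 1.0 kcal/mol, is higher than that for the isopropyl member, -0.1 kcal/mol.

One check remains: what do the two barriers look like with the energies taken from the method that produced the geometries? Here the barrier in electronic energy above the reactant at its lowest located minimum at B3LYP-D3(BJ)/def2-SVP in the gas phase for the bromo member, 4.7 kcal/mol, is higher than that for the isopropyl member, 3.6 kcal/mol.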